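What could the forecaster see, and what could it not? It had the drawn structures, the bonds that change, the level, the medium and the question put to it; it had no number from the calculation.

The step as drawn runs `C1CC[S:8]C1.Fc1ccc([CH2:1][Cl:5])cc1>>Fc1ccc([CH2:1][S+:8]2CCCC2)cc1.[Cl-:5]`. The step drawn here, read from left to right, is a bimolecular alkylation of a sulfide by an alkyl halide to a sulfonium salt. Partner A is `C1CC[S:8]C1`, which bears S8, and partner B is `Fc1ccc([CH2:1][Cl:5])cc1`, which bears C1 and Cl5.

What can be read off these structures? S8 stands in a five-membered ring with four carbon atoms. C1 carries two hydrogens and stands between Cl5 and a benzene ring, with fluorine at the para position of that ring. The bond S8-C1 forms and the bond C1-Cl5 breaks. Two neutral molecules stand on the left, and a cation and a chloride anion stand on the right.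

How high should the barrier be? The forecaster pictured S8 attacking C1 from the back side while the C1-Cl5 bond would stretch. It reasoned that neutral partners would become an ion pair, and that the medium would stabilise the developing charges. The forecaster thought that conjugation with the aryl ring would lower the barrier at C1. The para fluorine should oppose positive charge on C1 only slightly. The sulfur should be a soft, polarisable attacker with accessible lone pairs, but a weaker donor than a typical amine should be expected of it. Chloride was thought to be a reasonable leaving group. The forecaster judged that these effects together would fix one figure for the barrier above the separated reactants.

What should the transition state look like? The forecaster reasoned that the sulfur-carbon bond of the product and the carbon-chlorine bond of the reactant would start from about the same length. It reasoned that both partial bonds should stretch by a similar amount. The forecaster expected the forming bond to stay the longer one because sulfur is the larger atom. It also expected bond making to trail bond breaking in a charge-separating step. The forecaster concluded that the transition state would be central.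

What is the energy balance of the step? Unless something else is named, an energy here is an electronic energy at B3LYP-D3(BJ)/ma-def2-SVP (with p functions on hydrogen) in a conductor-like polarizable continuum model of acetonitrile, and a barrier is counted from the separated molecules; the geometries were optimised in that medium too. The calculation's balance for the whole step is a -9.8 kcal/mol reaction energy in electronic energy between the separate, relaxed molecules of the two sides at B3LYP-D3(BJ)/ma-def2-SVP (with p functions on hydrogen) in a conductor-like polarizable continuum model of acetonitrile.

How high is the climb between the two sides? One computed height is a 16.1 kcal/mol barrier in electronic energy above the separated molecules at M06-2X/def2-TZVP//B3LYP-D3(BJ)/ma-def2-SVP (with p functions on hydrogen) in a conductor-like polarizable continuum model of acetonitrile. A second is a 14.2 kcal/mol barrier in electronic energy above the separated molecules at ωB97X-D/def2-TZVP//B3LYP-D3(BJ)/ma-def2-SVP (with p functions on hydrogen) in a conductor-like polarizable continuum model of acetonitrile. A third is a 6.7 kcal/mol barrier in electronic energy above the separated molecules at B3LYP-D3(BJ)/def2-TZVP//B3LYP-D3(BJ)/ma-def2-SVP (with p functions on hydrogen) in a conductor-like polarizable continuum model of acetonitrile. The fourth is a 3.2 kcal/mol barrier in electronic energy above the separated molecules at B3LYP-D3(BJ)/ma-def2-SVP (with p functions on hydrogen) in a conductor-like polarizable continuum model of acetonitrile. The blind forecast of 22.0 kcal/mol for the barrier in electronic energy above the separated molecules at B3LYP-D3(BJ)/ma-def2-SVP (with p functions on hydrogen) in a conductor-like polarizable continuum model of acetonitrile came out 18.8 kcal/mol too high.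

What does the climb cost each partner? The electronic distortion energy of partner A at B3LYP-D3(BJ)/ma-def2-SVP (with p functions on hydrogen) in a conductor-like polarizable continuum model of acetonitrile, 0.2 kcal/mol, is smaller than that of partner B, 15.7 kcal/mol. Against these costs the calculation places an electronic interaction energy of -12.7 kcal/mol between the two distorted partners at the transition state at B3LYP-D3(BJ)/ma-def2-SVP (with p functions on hydrogen) in a conductor-like polarizable continuum model of acetonitrile.

Which pair of frontier orbitals stands closer? The gap from the HOMO of partner A to the LUMO of partner B at B3LYP-D3(BJ)/ma-def2-SVP (with p functions on hydrogen), 4.9 eV, is smaller than the gap from the HOMO of partner B to the LUMO of partner A at B3LYP-D3(BJ)/ma-def2-SVP (with p functions on hydrogen), 7.4 eV.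

What do the two changing bonds measure? For the breaking bond, the optimised structures have C1-Cl5 measuring 1.86 Å at the reactant end of the path and C1-Cl5 measuring 2.48 Å at the transition state. The forecast of 2.35 Å for C1-Cl5 came out 0.13 Å too short, which counts as a hit. On the sulfur side, the computed geometries show S8-C1 measuring 1.86 Å at the product end of the path and S8-C1 measuring 2.67 Å at the transition state. The forecast of 2.50 Å for S8-C1 came out 0.17 Å too short.

And what is the look of the transition state? The bond orders are of Wiberg's kind, in the IAO basis. The computed structure shows S8-C1 with a bond order of 0.28 at the transition state and C1-Cl5 with a bond order of 0.35. S8-C1 stands at 29% of its change in bond order, and C1-Cl5 stands at 62% of its change in bond order. The two forming and breaking bonds have made 46% of their change in bond order on average. The calculation also gives a synchronicity of 0.64 at the transition state. Along the path the bonds change in one stage. The blind forecast that the transition state would be central holds: the transition state is central. This step's reaction energy is better taken from ωB97M-V/def2-TZVP, which on the same geometries gives -1.9 kcal/mol. ωB97M-V/def2-TZVP also gives this step a barrier of 15.1 kcal/mol, though there it is not clearly the better level.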